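`COC(=O)[C:1](C(=O)OC)=[S+:5][O-:9].CC(=O)[C:6]#[CH:3]`

We begin with the ring of five atoms in which the bonds change: C1, S5, O9, C6 and C3, taken around the ring. Here is the step as drawn: `COC(=O)[C:1](C(=O)OC)=[S+:5][O-:9].CC(=O)[C:6]#[CH:3]>>COC(=O)[C:1]1(C(=O)OC)[S:5][O:9][C:6](C(C)=O)=[CH:3]1`. As drawn, from left to right, this step is a 1,3-dipolar cycloaddition of a sulfine (a thiocarbonyl oxide) to an alkyne.

Take the left partner, `COC(=O)[C:1](=[S+:5][O-:9])C(=O)OC`, atom by atom. C1 carries two ester groups and is drawn with a double bond to S5. S5 carries a formal plus charge and is bonded to O9, which carries a formal minus charge. So C1, S5 and O9 form a chain, with C1 at one end and O9 at the other. The right partner, `[CH:3]#[C:6]C(C)=O`, has a triple bond between C3 and C6. C3 is the end carbon and bears the one hydrogen; C6 bears the acetyl group.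

Now we read the right-hand side. Two bonds form, C1-C3 and O9-C6, and they close the ring. C1-S5 drops to a single bond. C3-C6 is drawn triple on the left and double on the right. In the drawn product, C1 is bonded to S5 and C3, S5 to O9, O9 to C6, and C6 to C3, and neither formal charge remains. C1 keeps both ester groups.

The drawing leaves open how high the climb is and how the two new bonds change along the path, so we turn to the calculation. Two conventions come with it. Charges are IAO charges and bond orders are Wiberg bond orders in the IAO basis. As for the numbers, unless the sentence names something else, read every energy as electronic energy at B3LYP-D3(BJ)/def2-SVP in the gas phase and every barrier as measured from the complex of the two partners.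

We put our eyes on C1-C3 and O9-C6, the pair of bonds that form: 26% into the stretch of the path in which the bonds change, the electronic energy at B3LYP-D3(BJ)/def2-SVP in the gas phase stands at 15.9 kcal/mol above the complex of the two partners; C1-C3 is 2.18 Å long (bond order 0.28), O9-C6 is 2.49 Å long (0.14).

Where does the transition state lie? At the transition state the two forming bonds stand, on average, at 30% of their change in bond order; under 40% counts as early and over 60% as late, so it is early; the per cent of the stretch measures something else, the place on the way. Counted along the path, 34% of the stretch of the path in which the bonds change lies before the transition state.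

How high is the transition state? The calculation gives a 16.8 kcal/mol barrier at B3LYP-D3(BJ)/def2-SVP in the gas phase, in electronic energy, above the complex of the two partners. Beside it stands a 25.4 kcal/mol barrier at ωB97M-V/def2-TZVP//B3LYP-D3(BJ)/def2-SVP in the gas phase, in electronic energy, above the complex of the two partners.

Do C1-C3 and O9-C6 change together or one after the other? Along the path C1-C3 changes before O9-C6. C1-C3 is half changed at 38% of the stretch of the path in which the bonds change, and O9-C6 is half changed at 65% of that stretch. The path has a single stage.

We look again at C1-C3 and O9-C6: 76% into the stretch of the path in which the bonds change, the electronic energy at B3LYP-D3(BJ)/def2-SVP in the gas phase stands at 9.7 kcal/mol below the complex of the two partners; C1-C3 is 1.56 Å long (bond order 0.93), O9-C6 is 1.86 Å long (0.69).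

At 76% of that stretch the path is not yet at its end: the energy there lies 49.4 kcal/mol above the minimum at the product end of the path. The whole step carries a -59.1 kcal/mol reaction energy at B3LYP-D3(BJ)/def2-SVP in the gas phase, in electronic energy, between the minima at the two ends of the path. Oxidised sulfur needs a larger basis than def2-SVP. On the same geometries the more reliable ωB97M-V/def2-TZVP gives this step a reaction energy of -51.7 kcal/mol.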